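Look first at the groups around the reacting atoms in `CS[C@]1(C)C[C@H:4]2[N:3]=[N:6][C@@H:2]1[CH:8]=[N:9]2>>CS[C@]1(C)C[CH:4]=[N:9][CH:8]=[CH:2]1.[N:6]#[N:3]`. C2 carries one hydrogen and is bonded to N6, to C8 and to a ring carbon bearing a methylthio group and a methyl group. C4 also carries one hydrogen and is bonded to N3, to N9 and to a methylene carbon, which leads back to that same substituted carbon. So two unsaturated bridges span C2 and C4: you have N6 double bonded to N3 in one, and C8 double bonded to N9 in the other.

What must change? Two bonds break, C2-N6 and N3-C4. N6 and N3 leave as dinitrogen, so N6-N3 gains triple-bond character. In the ring left behind, C2-C8 rises to a double bond, C4-N9 rises to a double bond and N9-C8 drops to a single bond. The step drawn here, read from left to right, is a retro-Diels-Alder loss of dinitrogen from the bicyclic adduct of an azine and an alkene.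

What would you expect from the structures alone? The forecaster reasoned that the double bond already in place would accept the electrons. It expected the developing conjugation to stabilise an early transition state. The forecaster judged that the barrier would stay lower than for a saturated bicyclic azo compound. The forecaster thought that the dinitrogen triple bond would dominate the reaction energy. It reasoned that release of the bicyclic framework would add to the driving force. It argued that a product ring that was merely conjugated should limit the energy released.

So how high is the barrier? Unless something else is named, an energy here is an electronic energy at ωB97M-V/def2-TZVP on geometries from B3LYP-D3(BJ)/def2-SVP in the gas phase, and a barrier is counted from the reactant at its lowest located minimum. The calculation gives a 10.5 kcal/mol barrier in electronic energy above the reactant at its lowest located minimum at ωB97M-V/def2-TZVP//B3LYP-D3(BJ)/def2-SVP in the gas phase. The blind forecast of 32.0 kcal/mol for the barrier in electronic energy above the reactant at its lowest located minimum at ωB97M-V/def2-TZVP//B3LYP-D3(BJ)/def2-SVP in the gas phase lies 21.5 kcal/mol over the calculated value.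

From where else can you count? The minimum at the reactant end of the path is a starting point of its own, and from there the climb comes to a 9.8 kcal/mol barrier in electronic energy above the minimum at the reactant end of the path at ωB97M-V/def2-TZVP//B3LYP-D3(BJ)/def2-SVP in the gas phase.

Now keep the geometries and change the level. With the saddle point and the minima on both sides kept as optimised at B3LYP-D3(BJ)/def2-SVP, the barrier in electronic energy above the reactant at its lowest located minimum in the gas phase comes to 7.0 kcal/mol at B3LYP-D3(BJ)/def2-SVP, 6.3 kcal/mol at B3LYP-D3(BJ)/6-31G(d), 9.5 kcal/mol at PBE0-D3(BJ)/def2-TZVP, 10.5 kcal/mol at ωB97X-D/def2-TZVP and 10.5 kcal/mol at ωB97M-V/def2-TZVP. How far does each sit from the geometry's own level? Set against B3LYP-D3(BJ)/def2-SVP, B3LYP-D3(BJ)/6-31G(d)//B3LYP-D3(BJ)/def2-SVP moves the barrier, counted from the reactant at its lowest located minimum, by 0.7 kcal/mol, which counts as about the same, both in electronic energy in the gas phase. Next, set against B3LYP-D3(BJ)/def2-SVP, PBE0-D3(BJ)/def2-TZVP//B3LYP-D3(BJ)/def2-SVP raises the barrier, counted from the reactant at its lowest located minimum, by 2.5 kcal/mol, both in electronic energy in the gas phase, and set against B3LYP-D3(BJ)/def2-SVP, ωB97X-D/def2-TZVP//B3LYP-D3(BJ)/def2-SVP raises the barrier, counted from the reactant at its lowest located minimum, by 3.5 kcal/mol, both in electronic energy in the gas phase.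

What happens when you add a solvent? Toluene comes up first: going from the gas phase to a conductor-like polarizable continuum model of toluene at B3LYP-D3(BJ)/def2-SVP, in electronic energy, raises the barrier, counted from the reactant at its lowest located minimum, by 1.2 kcal/mol, and going from the gas phase to the SMD (solvation model based on density) continuum model of toluene at B3LYP-D3(BJ)/def2-SVP, in electronic energy, raises the barrier, counted from the reactant at its lowest located minimum, by 1.2 kcal/mol. For acetonitrile, going from the gas phase to a conductor-like polarizable continuum model of acetonitrile at B3LYP-D3(BJ)/def2-SVP, in electronic energy, raises the barrier, counted from the reactant at its lowest located minimum, by 2.2 kcal/mol, and going from the gas phase to the SMD (solvation model based on density) continuum model of acetonitrile at B3LYP-D3(BJ)/def2-SVP, in electronic energy, raises the barrier, counted from the reactant at its lowest located minimum, by 2.6 kcal/mol.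

And where does the step lead? The path closes with a -38.9 kcal/mol reaction energy in electronic energy between the minima at the two ends of the path at ωB97M-V/def2-TZVP//B3LYP-D3(BJ)/def2-SVP in the gas phase. The calculation also has a -37.4 kcal/mol reaction energy in electronic energy between the minima at the two ends of the path at B3LYP-D3(BJ)/def2-SVP in the gas phase. The step yields a -36.7 kcal/mol reaction energy in electronic energy between the separate, relaxed molecules of the two sides at ωB97M-V/def2-TZVP//B3LYP-D3(BJ)/def2-SVP in the gas phase. The blind forecast of -40.0 kcal/mol for the reaction energy in electronic energy between the separate, relaxed molecules of the two sides at ωB97M-V/def2-TZVP//B3LYP-D3(BJ)/def2-SVP in the gas phase lies 3.3 kcal/mol under the calculated value.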